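The forecaster saw two drawn molecules, the product, the bonds that change, and the method to be used. It saw no energy, no length and no bond order from the calculation.

What do the structures say? The reaction is `C/[CH:6]=[CH:3]\O.C=[C:4](C)[NH2:9]>>C=[C:4](C)[CH:6](C)[CH:3](O)[NH2:9]`, and partner A is `C=[C:4](C)[NH2:9]`, which bears C4 and N9, and partner B is `C/[CH:6]=[CH:3]\O`, which bears C3 and C6. In the drawing C4 carries a methylene end, a methyl group and the amino nitrogen N9. C3 carries the hydroxyl group, and C6 carries a methyl group. C4-C6 forms, N9-C3 forms, and C4-N9 breaks. The reacting atoms C3, C6, C4 and N9 make a ring of four atoms at the transition state.

How high should the barrier be? The forecaster reasoned that a transfer of the amino group around four centres would have poor orbital overlap and would be costly. It reasoned that the hydroxyl group would push electron density toward C6 and would steady positive character at C3. The forecaster thought the methyl group on C4 would steady cationic character there. It expected this push and pull to ease the climb but to leave the cost of the four-centre geometry in place.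

Where should the saddle point lie, and how long should the bonds to nitrogen be? The forecaster judged that the step would release a moderate amount of energy and that the bonds would change in a synchronous way. It expected a saddle point roughly midway between the two ends. The breaking bond to nitrogen should then be clearly stretched, and the forecaster pictured the forming one a shade longer still.

Now to the computed geometry, beginning with the bond that breaks. The path starts with C4-N9 at 1.41 Å at the reactant end of the path, and the optimised saddle point has C4-N9 at 1.53 Å at the transition state. The forecast of 2.00 Å for C4-N9 came out 0.47 Å too long.

The new bond from nitrogen comes next. The same structure shows N9-C3 at 1.59 Å, against N9-C3 at 1.44 Å at the product end of the path. On this distance, the blind forecast of 2.10 Å for N9-C3 at the transition state came out 0.51 Å too long.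

The carbon-carbon contact completes the ring, with C4-C6 at 2.03 Å. In the vibration that crosses the saddle point, C4-C6 makes up 91% of the stretching of the three forming and breaking bonds in the imaginary mode.

How far has each bond come? Here the charges are IAO charges and the bond orders are of Wiberg's kind, in the IAO basis. By that measure N9-C3 has covered 74% of the way to its product bond order at the transition state, C4-C6 has covered 48% of the way to its product bond order, and C4-N9 has covered 21% of the way to its product bond order. The forecaster's guess that the bonds would change in a synchronous way does not hold. Over the set, the three forming and breaking bonds have made 48% of their change in bond order on average. As to the place of the saddle point on the path, the blind forecast that the transition state would be central holds: the saddle point is central.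

What does reaching this geometry cost? Throughout, energies are given in electronic energy at B3LYP-D3(BJ)/def2-SVP in the gas phase, unless something else is named, and a barrier is counted from the separated molecules. Bending the molecules into shape takes an electronic distortion energy of partner A of 27.8 kcal/mol at B3LYP-D3(BJ)/def2-SVP in the gas phase. The other molecule needs an electronic distortion energy of partner B of 34.4 kcal/mol at B3LYP-D3(BJ)/def2-SVP in the gas phase. Set against these stands an electronic interaction energy of -5.1 kcal/mol between the two distorted partners at the transition state at B3LYP-D3(BJ)/def2-SVP in the gas phase. The calculation arrives at a barrier of 57.2 kcal/mol in electronic energy above the separated molecules at B3LYP-D3(BJ)/def2-SVP in the gas phase. For this height, the blind forecast of 45.0 kcal/mol for the barrier in electronic energy above the separated molecules at B3LYP-D3(BJ)/def2-SVP in the gas phase came out 12.2 kcal/mol too low.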